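Question: which bonds change in the step `c1cc(-c2cc[c:9]([N+:2]#[C-:6])cc2)co1>>c1cc(-c2cc[c:9]([C:6]#[N:2])cc2)co1`, and what does a calculation of its two sides give?

Answer: C9, a carbon of a benzene ring, bears the isocyano group through N2, and C6 is the terminal atom of that group, bonded to N2 alone. The step drawn here, read from left to right, is a rearrangement of an isocyanide to a nitrile.

The reactant `[C-:6]#[N+:2][c:9]1ccc(-c2ccoc2)cc1` has two groups para to each other on its benzene ring: the isocyano group on C9 and, on the opposite ring carbon, a furan ring. This furan is a five-membered ring with one oxygen, joined through a carbon that has no bond to the oxygen. C9 carries no hydrogen, and its two other neighbours are ring carbons, each bearing one hydrogen. The product `[N:2]#[C:6][c:9]1ccc(-c2ccoc2)cc1` is a benzonitrile, with the cyano group on C9. The new bond is C9-C6, and C9-N2 breaks. In the product, C6 is the atom attached to the ring and N2 is the terminal atom, bonded to C6 alone. The reactant has a formal positive charge on N2 and a formal negative charge on C6, and the product is drawn with both atoms neutral.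

Each reaction energy is taken between the reactant and the product, each at its lowest located minimum; only the level of the energy changes: the geometries are those of B3LYP-D3(BJ)/def2-SVP; the comparison is of electronic energies in the gas phase. From B3LYP-D3(BJ)/def2-SVP to B3LYP-D3(BJ)/def2-TZVP this step's reaction energy goes from -19.5 kcal/mol to -21.2 kcal/mol; that is a shift of -1.7 kcal/mol. Among the 192 steps counted for this class, the median shift is -1.6 kcal/mol and eight of ten fall between -1.7 kcal/mol and -1.3 kcal/mol; among those counted, this step lies at the lower end of that span. For a further step in this class, the reaction energy at B3LYP-D3(BJ)/def2-TZVP is estimated as the one at B3LYP-D3(BJ)/def2-SVP less 1.6 kcal/mol, allowing 0.3 kcal/mol (how far the span above reaches from its median); that margin is on the change of level alone. For this step the rule yields -19.5 kcal/mol less 1.6 kcal/mol, that is -21.1 kcal/mol, against -21.2 kcal/mol at B3LYP-D3(BJ)/def2-TZVP, a gap of 0.1 kcal/mol, inside the margin.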